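I start with what the drawing gives me. The reactant is `CCC[C@H:3]([CH3:7])[O:6][CH:9]=[O:8]`. C3 is a secondary carbon. It carries a propyl chain, the methyl carbon C7, one hydrogen and the ester oxygen O6. O6 is joined to the formyl carbon C9, and C9 bears the carbonyl oxygen O8 and a hydrogen. H7 is one of the three hydrogens on C7.

Now the products: `CCC[CH:3]=[CH2:7]` and `[O:6]=[CH:9][OH:8]`. I go through the bonds one at a time. H7-C7 breaks. C3-O6 breaks. H7-O8 forms. C7-C3 rises to a double bond. O6-C9 rises to a double bond, and C9-O8 drops to a single bond. I count the reacting atoms round: H7, C7, C3, O6, C9, O8. At the transition state they form a ring of six atoms.

What would one expect from the structures alone? The forecaster pictured a thermal loss of the acid through this ring, and it expected a single transition state with no intermediate. The forecaster reasoned that positive character should build on C3 as O6 leaves, and that the alkyl groups on a secondary carbon would steady it only in part. The forecaster thought that a hydrogen taken from a plain methyl group should keep the barrier on the high side. The formyl group was expected to add no push of its own. On sequence, the forecaster argued that the departure of O6 from C3 should come before the release of H7 from C7. The forecaster judged that the hydrogen would then be about midway, and it guessed a central transition state.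

Now I walk the path. I need conventions before anything else: the level is B3LYP-D3(BJ)/def2-SVP in the gas phase and the energies are given in electronic energy, unless something else is named; a barrier is counted from the minimum at the reactant end of the path. For the bonds, the bond orders are of Wiberg's kind, in the IAO basis and the charges are IAO charges.

I look at the start of the stretch, at the three bonds that form or break. There, 1% into the stretch of the path in which the bonds change, the electronic energy at B3LYP-D3(BJ)/def2-SVP in the gas phase stands at 14.4 kcal/mol above the minimum at the reactant end of the path; H7-O8 is 1.91 Å long (bond order 0.03), H7-C7 is 1.09 Å long (0.91), C3-O6 is 1.60 Å long (0.82).

Next question: how high is the top? The path passes over a barrier of 44.0 kcal/mol in electronic energy above the minimum at the reactant end of the path at B3LYP-D3(BJ)/def2-SVP in the gas phase. A single-point energy on the same geometry puts beside it a barrier of 47.9 kcal/mol in electronic energy above the minimum at the reactant end of the path at ωB97M-V/def2-TZVP//B3LYP-D3(BJ)/def2-SVP in the gas phase. On the height: the blind forecast of 46.0 kcal/mol for the barrier in electronic energy above the minimum at the reactant end of the path at B3LYP-D3(BJ)/def2-SVP in the gas phase came out 2.0 kcal/mol too high, which counts as a hit.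

Where on the stretch is that top? I note that the transition state comes at 61% of the stretch of the path in which the bonds change. The blind forecast that the transition state would be central holds: judged by how far the bond changes have come, the transition state is central.

Then I move past the top and ask where H7 now stands between C7 and O8, and how long the distance from C3 to O6 has become. At this place, 75% into the stretch of the path in which the bonds change, the electronic energy at B3LYP-D3(BJ)/def2-SVP in the gas phase stands at 35.5 kcal/mol above the minimum at the reactant end of the path; H7-O8 is 1.03 Å long (bond order 0.66), H7-C7 is 1.63 Å long (0.16), C3-O6 is 2.14 Å long (0.12).

Is there any pause along the way? As to the shape of the path, the blind forecast that the path would run in one stage holds: along the path the bonds change in one stage.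

One question is left, the sequence of the two breaking bonds. I check the midpoints of change: C3-O6 is half changed at 53% of the stretch of the path in which the bonds change, and H7-C7 is half changed at 61% of that stretch. Turning to the sequence itself: the blind forecast that C3-O6 would change before H7-C7 along the path has the numbers leaning in its favour: they put C3-O6 ahead, though not by enough on every measure for a firm call.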